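Given only the two structures, how high is the barrier of this step, how long are the two new bonds at the transition state, and where on the path does that transition state lie?

The forecaster could see the structures, the bonds that change, the level and the medium, and it could see no number from the calculation. The reaction as drawn is `CC[CH:9]=[N+:1]=[N-:7].C[C:5]#[C:8]c1ccco1>>CC[C@@H:9]1[N:1]=[N:7][C:5](C)=[C:8]1c1ccco1`. As drawn, from left to right, this step is a 1,3-dipolar cycloaddition of a diazo compound to an alkyne. Partner A is `CC[CH:9]=[N+:1]=[N-:7]`, which bears N1, N7 and C9, and partner B is `C[C:5]#[C:8]c1ccco1`, which bears C5 and C8.

Reading the drawing comes next. C9 carries the ethyl group and is double-bonded to N1, N1 carries the formal positive charge, and N7 is the terminal nitrogen with the formal negative charge. On the other molecule, C5 carries the methyl group and C8 carries the furan ring. C9-C8 and N7-C5 are the two bonds that form. C9-N1 drops to a single bond, and C8-C5 goes from a triple bond to a double bond. In the drawn product, C9, N1, N7, C5 and C8 make up a five-membered ring.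

The forecaster reasoned that the ethyl group on C9 would raise the energy of the filled frontier orbital of the diazo compound, which should ease the step. It reasoned that the furan ring on C8 should accept electron density as C9-C8 forms. The forecaster thought that the methyl group on C5 would make the approach to an internal alkyne a bit harder, which should partly offset that help. The forecaster concluded that these opposing effects would fix the height of the barrier. The forecaster argued that the diazo carbon C9 would drive C9-C8 to the shorter distance at the transition state. The forecaster judged that the nitrogen end would trail, with N7-C5 the longer contact. The forecaster expected a strongly exothermic step, so the transition state should sit early with both partners still largely intact.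

The answer takes the lengths of the new bonds, then the position of the transition state, then the height of the barrier. In the calculation, the path has a single stage. The optimised saddle point has a C9-C8 distance of 2.30 Å at the transition state. The forecast of 2.25 Å for C9-C8 came out 0.05 Å too short, which counts as a hit. The carbon-nitrogen contact stands at an N7-C5 distance of 2.31 Å. On this second distance, the forecast of 2.50 Å for N7-C5 came out 0.19 Å too long. For comparison, the computed path ends with a C9-C8 distance of 1.50 Å at the product end of the path and an N7-C5 distance of 1.42 Å.

How far have the bonds come at the saddle point? By bond order is meant the Wiberg bond order in the IAO basis, by charge the IAO charge, at B3LYP-D3(BJ)/def2-SVP. The bond order of C9-C8 at the transition state, 0.27, and that of N7-C5, 0.25, are about the same. The two forming bonds have made 24% of their change in bond order on average at the transition state. The bonds that were there from the start stand at a bond order of 1.33 for C9-N1, a bond order of 2.41 for C8-C5 and a bond order of 2.27 for N1-N7. Between the two molecules, partner A has given up 0.12 e of charge at the transition state, and partner B has taken up 0.12 e of charge at the transition state. As to where the saddle point lies on the path, the blind forecast that the transition state would be early holds: this is an early transition state.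

The last question is the energy. Here the level is B3LYP-D3(BJ)/def2-TZVP//B3LYP-D3(BJ)/def2-SVP in the gas phase, energies are told in electronic energy with zero-point energy and a barrier is measured from the separated molecules, save where something else is named. The step as a whole comes with a -49.2 kcal/mol reaction energy in electronic energy with zero-point energy between the separate, relaxed molecules of the two sides at B3LYP-D3(BJ)/def2-TZVP//B3LYP-D3(BJ)/def2-SVP in the gas phase. What does it cost to bring the two molecules into their saddle-point geometries? The electronic distortion energy of partner A at B3LYP-D3(BJ)/def2-SVP in the gas phase, 15.1 kcal/mol, is larger than that of partner B, 11.5 kcal/mol. The 15.1 kcal/mol of electronic energy to distort partner A, the 11.5 kcal/mol of electronic energy to distort partner B and the electronic interaction energy of -17.4 kcal/mol between them add up to the barrier of 9.2 kcal/mol in electronic energy above the separated molecules at B3LYP-D3(BJ)/def2-SVP in the gas phase. The figure that answers the question stands as a barrier of 13.3 kcal/mol in electronic energy with zero-point energy above the separated molecules at B3LYP-D3(BJ)/def2-TZVP//B3LYP-D3(BJ)/def2-SVP in the gas phase. The blind forecast of 16.0 kcal/mol for the barrier in electronic energy with zero-point energy above the separated molecules at B3LYP-D3(BJ)/def2-TZVP//B3LYP-D3(BJ)/def2-SVP in the gas phase came out 2.7 kcal/mol too high. With the geometries unchanged, a better level, ωB97M-V/def2-TZVP, gives this step a reaction energy of -56.9 kcal/mol with zero-point energy.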